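`C[c:4]1[n:8][n:10][cH:1][n:7][n:11]1.C[C:5](C(F)(F)F)=[CH2:9]`

Look at what has to be made and broken here. Two new bonds form, C4-C5 and C1-C9, and no bond breaks outright. C4 is the ring carbon of `C[c:4]1[n:8][n:10][cH:1][n:7][n:11]1` that carries the methyl group, and C1 is the ring carbon opposite it, with its hydrogen. In `[CH2:9]=[C:5](C)C(F)(F)F`, C5 carries a methyl group and the trifluoromethyl group, and C9 is the methylene end of the double bond. C5-C9 drops to a single bond.

What happens in the six-membered ring? C4-N11, C4-N8, N7-C1 and N10-C1 drop to single bonds, while N11-N7 and N8-N10 each rise to a double bond. So the ring ends up bridged: in `C[C@:5]1(C(F)(F)F)[CH2:9][C@H:1]2[N:7]=[N:11][C@:4]1(C)[N:8]=[N:10]2`, C4 and C1 are linked through the two nitrogen pairs and through the new carbon bridge C5-C9.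

Where do the energies come in? The saddle point of this step and the minima on both sides were optimised at B3LYP-D3(BJ)/def2-SVP in the gas phase. Those structures stay as they are, and B3LYP/6-31G(d) and PBE0-D3(BJ)/def2-SVP are single points on them. So you have one step and three levels. How high is the barrier at each of them? And what does the reaction energy come to at each?

Unless something else is named, an energy here is an electronic energy at B3LYP-D3(BJ)/def2-SVP in the gas phase, and a barrier is counted from the separated molecules.

Start with the shifts. In the calculation, going from B3LYP-D3(BJ)/def2-SVP to B3LYP/6-31G(d)//B3LYP-D3(BJ)/def2-SVP, in electronic energy in the gas phase, raises the barrier, counted from the separated molecules, by 10.0 kcal/mol. For the second single point, going from B3LYP-D3(BJ)/def2-SVP to PBE0-D3(BJ)/def2-SVP//B3LYP-D3(BJ)/def2-SVP, in electronic energy in the gas phase, lowers the barrier, counted from the separated molecules, by 3.1 kcal/mol.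

What are the barriers themselves? As computed, keeping the structures of the saddle point and of the minima on both sides as B3LYP-D3(BJ)/def2-SVP gave them, the barrier in electronic energy above the separated molecules in the gas phase is 13.7 kcal/mol at B3LYP-D3(BJ)/def2-SVP, 23.7 kcal/mol at B3LYP/6-31G(d) and 10.6 kcal/mol at PBE0-D3(BJ)/def2-SVP.

And the reaction energy? For the step as a whole, the calculation finds a reaction energy in electronic energy between the separate, relaxed molecules of the two sides at B3LYP-D3(BJ)/def2-SVP in the gas phase that comes to -19.0 kcal/mol. The first single point gives a reaction energy in electronic energy between the separate, relaxed molecules of the two sides at B3LYP/6-31G(d)//B3LYP-D3(BJ)/def2-SVP in the gas phase that comes to -9.5 kcal/mol. The second single point gives a reaction energy in electronic energy between the separate, relaxed molecules of the two sides at PBE0-D3(BJ)/def2-SVP//B3LYP-D3(BJ)/def2-SVP in the gas phase that comes to -28.2 kcal/mol.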